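Which bonds have to be made and broken, and between which labelled atoms, in `Clc1ccc([C:3]#[N+:1][S-:5])cc1.C[CH:2]=[CH2:4]>>C[C@@H:2]1[S:5][N:1]=[C:3](c2ccc(Cl)cc2)[CH2:4]1`? The step drawn here, read from left to right, is a 1,3-dipolar cycloaddition of a nitrile sulfide to an alkene. Two bonds are made, C3-C4 and S5-C2. Two others change their order: C3-N1 drops to a double bond, and C4-C2 drops to a single bond. Does any bond break outright? As drawn, none does, and the nitrogen-sulfur link stays a single bond on both sides of the arrow.

Now take the two molecules in turn. What do you see in the nitrile sulfide, `[S-:5][N+:1]#[C:3]c1ccc(Cl)cc1`? You see a chain of three atoms, C3, N1 and S5. C3 is triply bonded to N1, and N1 is singly bonded to S5. The formal charges sit on the two heteroatoms, plus on N1 and minus on S5. At its other side, C3 carries a benzene ring, and that ring has a chlorine atom para to C3.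

What about the partner, `[CH2:4]=[CH:2]C`? This is propene. C2 carries a methyl group and one hydrogen, and C4 is the methylene end with two hydrogens.

Which end meets which? You can read it from the labels: the carbon C3 pairs with the methylene end C4, and the sulfur S5 pairs with C2, the alkene carbon that carries the methyl group.

And what is new in the product, `C[C@H:2]1[CH2:4][C:3](c2ccc(Cl)cc2)=[N:1][S:5]1`? It has a ring of five atoms, with sulfur and nitrogen side by side and a carbon-nitrogen double bond inside it. In that ring, C3 keeps its chlorophenyl group, C4 is a methylene link, and N1 and S5 are neutral. C2 now bears sulfur, methyl and hydrogen, and it is drawn as a stereocentre with one configuration.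

Both barriers count from the separated molecules, at B3LYP-D3(BJ)/def2-SVP, with geometries and harmonic frequencies of that level, as ideal gases at 298.15 K and 1 atm each; in this class two molecules meet at the saddle point. From electronic to Gibbs free energy a barrier adds three changes: zero-point energy, thermal enthalpy, and entropy times minus the temperature. A correction of +12.7 kcal/mol leads from 4.7 kcal/mol in electronic energy to 17.4 kcal/mol in free energy. The entropy term alone comes to +12.1 kcal/mol: at the saddle point two molecules move as one unit, and free motion has turned into vibration. Over 491 counted reactions of the class: a median of +13.3 kcal/mol, +12.2 kcal/mol to +14.8 kcal/mol for four in five; here it lies inside that range. Among these reactions a correction of +13.3 kcal/mol brought the electronic barrier to the one in free energy, within a margin of 1.5 kcal/mol, in at least four cases in five. For this reaction the sum is 18.0 kcal/mol, the computed barrier 17.4 kcal/mol: a gap of 0.6 kcal/mol, inside the margin.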